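`C/[N+:8]([O-:5])=[CH:4]/C1CC1.CS[C:7]#[C:1]C>>CS[C:7]1=[C:1](C)[O:5][N:8](C)[C@H:4]1C1CC1`

`C/[N+:8]([O-:5])=[CH:4]/C1CC1.C[C:1]#[C:7]CO>>C[N:8]1[O:5][C:1](C)=[C:7](CO)[C@@H:4]1C1CC1`

Each of the two reactions drawn here, read from left to right, is a 1,3-dipolar cycloaddition of a nitrone to an alkyne.

What stays the same in both: the nitrone, with a methyl group and O5 on N8, and a cyclopropyl ring and one hydrogen on C4. N8 carries the formal plus charge, O5 the formal minus, and C4-N8 is a double bond. The alkyne also shares its core: C7 triple-bonded to C1, with a methyl group on C1. The bond changes are the same for both reactions. C4-C7 forms and O5-C1 forms, and these two new bonds close the ring. C4-N8 drops to a single bond, C7-C1 is drawn triple on the left and double on the right, and no bond breaks as drawn. The one change is the group on C7. In the methylthio member, that is a methylthio group, with sulfur bonded straight to C7. In the hydroxymethyl member, it is a hydroxymethyl group, with its methylene carbon bonded to C7. Either way, the group sits directly on an atom that gains a bond. Each product is a five-membered ring with nitrogen and oxygen side by side and one carbon-carbon double bond. That double bond is C7-C1, and C7 still carries the varied group, right next to C4.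

The zero of both barriers is the separated molecules; no lower barrier is named where the two lie within 1.0 kcal/mol; the kind of energy and the level stay the same throughout: electronic energy, at B3LYP-D3(BJ)/def2-SVP; both media use one set of geometries, optimised in the gas phase.

In the gas phase, the methylthio member has a barrier of 6.4 kcal/mol and the hydroxymethyl member one of 8.9 kcal/mol; the methylthio member's is the lower by 2.5 kcal/mol.

In a conductor-like polarizable continuum model of acetonitrile the barrier is 11.0 kcal/mol for the methylthio member and 13.0 kcal/mol for the hydroxymethyl member: the methylthio member has the lower barrier, by 2.0 kcal/mol.

Set against the gas phase, the conductor-like model of acetonitrile moves the methylthio member's barrier by +4.6 kcal/mol and the hydroxymethyl member's by +4.1 kcal/mol; the hydroxymethyl member's barrier less the methylthio member's makes a gap of +2.5 kcal/mol before the change and of +2.0 kcal/mol after, a move of 0.5 kcal/mol.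

Among 266 counted pairs that 274 reactions of the class form, the same change of medium moves a barrier by 4.0 kcal/mol in the median and a pair's gap by 0.4 kcal/mol, sizes without sign; eight of ten gaps move by 0.8 kcal/mol or less; 183 of the pairs have a gap that is called in the gas phase: in the conductor-like model of acetonitrile the order is kept in 162 of these, turned round in 1 and too close to call in 20; the count takes in this pair too.

Turning to a further pair of the class, the gap in the gas phase stands for the gap in the conductor-like model of acetonitrile, give or take 0.8 kcal/mol in eight cases of ten; a barrier by itself moves by 4.0 kcal/mol in the median, at least twice as far as a gap (0.4 kcal/mol); none of these numbers says how accurate the continuum model is.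

This pair's own move of the gap, 0.5 kcal/mol, lies within the 0.8 kcal/mol that covers eight cases of ten; the order of the two holds, with the methylthio member the lower in the gas phase as in the conductor-like model of acetonitrile.

How often such an estimate holds was counted on some computed cases of the class; for further cases it may hold less often.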